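The problem concerns the fragmentation `C[CH:9]([CH3:7])[CH2:3][CH3:4]>>[CH2:4]=[CH2:3].C[CH:9]=[CH2:7].[H][H]`, in which the reactant `[CH3:4][CH2:3][CH:9](C)[CH3:7]` gives `[CH2:4]=[CH2:3]`, `[CH2:7]=[CH:9]C` and `[H][H]`. How high is the barrier above the reactant, and how do C4-H4 and C3-C9 compare in how far along each is at the transition state? The answer is wanted in the following convention. The data set of Grambow, Pattanaik and Green gives the saddle point and the energies at B97-D3/def2-mSVP: electronic energies with zero-point energy in the gas phase, each side as the set optimised it, the molecules of a side together as one complex. Ours, at B3LYP-D3(BJ)/def2-SVP on the set's geometries, are the bond orders (Wiberg, IAO basis), the IAO charges and any energy named at that level. The set checked that the motion of the imaginary mode fits the bonds that change, and it reports no path followed down from the saddle point.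

The solution begins with the drawn structures. C4-H4, C3-C9 and C7-H7 break, and H4-H7 forms. C4-C3 rises to a double bond, and C9-C7 rises to a double bond as well. The reacting atoms H4, C4, C3, C9, C7 and H7 close a ring of six atoms at the transition state. The only substituent on this ring is the methyl group on C9.

The forecaster reasoned that nothing polar or conjugating assists the reacting atoms. It reasoned that bringing two unactivated hydrogens on carbon together should be very costly, and it expected only small relief from the functional and from the zero-point energy. For the geometry, the forecaster expected an unsymmetrical arrangement, since it judged the surroundings of the two bonds to hydrogen to differ. It thought that one hydrogen would be nearly detached while the other would remain fairly well bound. The forecaster guessed C4-H4 to be the more stretched of the two and C7-H7 to be only moderately stretched.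

On the height of the saddle point, the calculation finds a barrier of 78.3 kcal/mol above the reactant. The blind forecast of 112.0 kcal/mol for the barrier came out 33.7 kcal/mol too high. The two sides differ by a reaction energy that comes to 47.6 kcal/mol. The way back has a reverse barrier of 30.6 kcal/mol above the products' complex.

The geometry comes next. The optimised saddle point has H4-H7 at 0.86 Å and C4-H4 at 1.57 Å and C3-C9 at 2.44 Å and C7-H7 at 1.59 Å at the transition state. For the bond at the methyl end of the ethyl arm: the forecast of 1.55 Å for C4-H4 came out 0.02 Å too short, which counts as a hit. The forecast of 1.35 Å for C7-H7 came out 0.24 Å too short.

The remaining question is how far each breaking bond has come. In terms of shares, C4-H4 stands at 70% of its change in bond order, and C3-C9 stands at 70% of its change in bond order. Including the third breaking bond: at the transition state, C4-H4, C3-C9 and C7-H7 are about equally far along. The bond orders as a whole yield a synchronicity of 0.97 at the transition state.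

In short: a barrier of 78.3 kcal/mol above the reactant at B97-D3/def2-mSVP; C4-H4 and C3-C9 equally far along at the transition state.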